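Look first at what sits on the reacting atoms. In `C[CH:1]=[N+:7]=[N-:6]` the carbon end of the diazo unit, C1, bears a methyl group and one hydrogen, N6 at the far end is bare, and N7 stands between them. In `CC(C)C[C:9]#[CH:2]` the triple bond joins C2, which carries only its hydrogen, to C9, which carries the isobutyl group. Each molecule has two ends to offer. In how many ways can you join them? In two.

One way is `C[CH:1]=[N+:7]=[N-:6].CC(C)C[C:9]#[CH:2]>>CC(C)C[C:9]1=[CH:2][C@@H:1](C)[N:7]=[N:6]1`. Here C1-C2 forms and N6-C9 forms. The isobutyl-bearing carbon ends up bonded to nitrogen, and that gives this route its name, the substituted carbon at nitrogen path. The other way is `C[CH:1]=[N+:7]=[N-:6].CC(C)C[C:9]#[CH:2]>>CC(C)C[C:9]1=[CH:2][N:6]=[N:7][C@H:1]1C`. Here C1-C9 forms and N6-C2 forms. The isobutyl-bearing carbon now ends up bonded to the methyl-bearing carbon, and this route is the substituted carbon at carbon path. Both products are rings of five atoms, with N6 and N7 side by side and a double bond between them.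

What would you expect from the structures alone? The forecaster reasoned that C1 would be the nucleophilic end of the diazo compound and N6 its electrophilic end. It reasoned, probably mistakenly, that the alkyl group would push density onto C9 and leave C2 as the better acceptor end; an alkyl group usually makes the terminal carbon, here C2, the more electron-rich end. From its own premise, the forecaster argued that C1 would pair best with C2 and that pairing C1 with C9 would put the two electron-rich ends together. It reasoned that the second pairing would force two substituted centres together. The forecaster thought that the isobutyl group would face only a small terminal nitrogen on the other route. The forecaster expected that the substituted carbon at nitrogen path would have the lower barrier. It judged that both biases would be weak on an alkyne with only an alkyl substituent, and that a clear gap would still separate the two barriers.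

One convention for the energies: the setting, unless another is named: electronic energy, ωB97M-V/def2-TZVP//B3LYP-D3(BJ)/def2-SVP, the gas phase, with a barrier measured from the separated molecules. The blind forecast that the substituted carbon at nitrogen path would have the lower barrier holds: the barrier in electronic energy above the separated molecules at ωB97M-V/def2-TZVP//B3LYP-D3(BJ)/def2-SVP in the gas phase on the substituted carbon at carbon path, 16.0 kcal/mol, is higher than that on the substituted carbon at nitrogen path, 14.8 kcal/mol. As for the size of the gap, the blind forecast of 2.0 kcal/mol for the gap by which the substituted carbon at nitrogen path would lie below the other, both barriers taken in electronic energy above the separated molecules at ωB97M-V/def2-TZVP//B3LYP-D3(BJ)/def2-SVP in the gas phase, came out 0.8 kcal/mol too large, which counts as a hit.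

Now follow each path to its transition state. Two quantities need defining on the way: the charges are IAO charges and the bond orders are of Wiberg's kind, in the IAO basis, at B3LYP-D3(BJ)/def2-SVP. Start with the pairing of C1 with C2, where the optimised structure has 2.23 Å for C1-C2 and 2.39 Å for N6-C9 at the transition state of the substituted carbon at nitrogen path. Turn to the pairing of C1 with C9, where the saddle point has 2.27 Å for C1-C9 and 2.31 Å for N6-C2 at the transition state of the substituted carbon at carbon path. How far have these bonds come? The transition state is early in both paths.

How far apart do the two saddle points lie? The barrier in electronic energy above the separated molecules at ωB97M-V/def2-TZVP//B3LYP-D3(BJ)/def2-SVP in the gas phase of the substituted carbon at carbon path lies 1.2 kcal/mol above that of the substituted carbon at nitrogen path. The substituted carbon at nitrogen path is favoured over the substituted carbon at carbon path, of the paths computed.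

What can you say about the ends of the diazo unit at these saddle points? The two paths are about the same in the charge on C1 and the charge on N6, all at the transition state. Now look past the saddle points, to the two rings. The reaction energy in electronic energy between the separate, relaxed molecules of the two sides at ωB97M-V/def2-TZVP//B3LYP-D3(BJ)/def2-SVP in the gas phase on the substituted carbon at nitrogen path, -59.2 kcal/mol, and that on the substituted carbon at carbon path, -58.3 kcal/mol, are about the same. One question remains: how far does the gap hang on the level? The barrier in electronic energy above the separated molecules at B3LYP-D3(BJ)/def2-SVP in the gas phase on the substituted carbon at carbon path, 13.0 kcal/mol, is higher than that on the substituted carbon at nitrogen path, 11.7 kcal/mol.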